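Start with the groups at the reacting atoms, as drawn in `C[B:1](C)[CH2:5]/[CH:6]=[CH:8]\c1ccccc1>>C[B:1](C)[C@H:8](c1ccccc1)[CH:6]=[CH2:5]`. B1 carries two methyl groups, and they stay on it from left to right. C8 carries a phenyl group and one hydrogen. C6 sits between C5 and C8 and carries one hydrogen. C5 is a methylene carbon with two hydrogens. On the left, `C[B:1](C)[CH2:5]/[CH:6]=[CH:8]\c1ccccc1` has boron on C5, a single bond from C5 to C6 and a double bond from C6 to C8, and the phenyl group is attached directly to that double bond at C8. On the right, `[CH2:5]=[CH:6][C@H:8]([B:1](C)C)c1ccccc1` has boron on C8, and C8 holds four different groups: boron, phenyl, hydrogen and C6. That makes C8 a stereocentre, drawn with one configuration. The double bond on this side runs from C6 to C5, which is a methylene end, and it stands one carbon away from the phenyl group. Both structures are built from the same atoms, so they are isomers.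

The step drawn here, read from left to right, is a 1,3-borotropic shift of an allylboron compound.

Now the bond bookkeeping, for when I come back to this. B1-C8 forms. B1-C5 breaks. C5-C6 rises to a double bond. C6-C8 drops to a single bond. That is one bond formed and one broken at boron, plus two carbon-carbon bonds that change order, all in the same step as drawn. Boron goes from one end of the chain C5, C6, C8 to the other end. The hydrogens stay put: C5 keeps two, C6 keeps one and C8 keeps one. Seen from C8, the change is from a double-bonded carbon bearing phenyl to a saturated carbon bearing phenyl and boron. Seen from C5, the change is from a saturated carbon bearing boron to the methylene end of a double bond. Boron carries three carbon groups on both sides of the arrow: two methyl groups and C5 on the left, two methyl groups and C8 on the right.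

Counted from the minimum at the reactant end of the path, the energies are electronic, at B3LYP-D3(BJ)/def2-SVP in the gas phase; how far a bond has come is measured by the share made of its change in Wiberg bond order from end to end of the path. The barrier comes to 16.1 kcal/mol, the reaction energy to +5.0 kcal/mol. The saddle point in numbers: B1-C8 1.83 Å (bond order 0.58) and B1-C5 1.88 Å (bond order 0.53). The 52 steps of its class, computed alike, have a median of 54% for how far the two forming and breaking bonds have come at the saddle point, and eight of ten lie between 51% and 58%; here it is 54% on the mean: this step lies inside that span. These steps split at their median reaction energy, +5.4 kcal/mol: the less uphill half has its saddle points at a median of 53%, the other half at 54%: within a point of each other: in this class the two halves do not part; this step is of the less uphill half. Three classes, computed alike and ordered by their median reaction energies, each with that median and, behind it, the median of how far the bonds have come at its saddle points: a 1,3-dipolar cycloaddition of a nitrile ylide to an alkyne, 47 steps: -91.4 kcal/mol, 16%; a four-centre beta-elimination of a 2-substituted ethylsilane, 33 steps: -6.3 kcal/mol, 54%; this step's class, 52 steps: +5.4 kcal/mol, 54%. On a next step of this step's class allow for 4 points to either side of the class's median: eight of ten or more of its steps lie within that.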